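`CO[C:4]1=[C:5](Cl)[C@@H:6]2CC[C@H:9]1[C:8]2=[O:1]`

I start with the groups on the reacting atoms. A methoxy group sits on C4 and a chlorine sits on C5, and C4 and C5 share the ring double bond. Here is the step as drawn: `CO[C:4]1=[C:5](Cl)[C@@H:6]2CC[C@H:9]1[C:8]2=[O:1]>>CO[C:4]1=[CH:9]CC[CH:6]=[C:5]1Cl.[C-:8]#[O+:1]`.

I read the left side atom by atom. C6 and C9 are the two bridgeheads, and each carries one hydrogen. C6 is bonded to C5. C9 is bonded to C4. The two bridgeheads are different as drawn: C9 sits next to the carbon with the methoxy group, and C6 sits next to the carbon with the chlorine. The carbonyl carbon C8 stands between C6 and C9 as a bridge of one atom, and O1 is its oxygen. A bridge of two methylene groups links C6 and C9 on the other side.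

Now the right side. C8 and O1 have left as carbon monoxide. What stays is a ring of six atoms, with the methoxy group and the chlorine still in their places.

I can list the changes and commit to them. Two bonds break: C6-C8 and C9-C8. Both end on C8, so the carbonyl carbon leaves with O1 as one unit. C6-C5 rises to a double bond. C4-C9 rises to a double bond. C5-C4 drops to a single bond. C8-O1 is drawn double on the left and triple on the right.

As drawn, from left to right, this step is a cheletropic loss of carbon monoxide from a cyclic ketone to a diene.

What would one expect from the structures alone? One would expect a strongly favoured step, because carbon monoxide and a conjugated diene should be very stable. The forecaster concluded that the transition state would be early. The forecaster assumed a concerted course with no intermediate, and it pictured a path in one stage. The forecaster reasoned that the ring would take on positive character as C8 departs. It argued that the methoxy group on C4 should stabilise such character at C9 better than the chlorine on C5 should at C6, but this argument is probably mistaken: by donating through the double bond, the methoxy group would stabilise it at C6 rather than at C9. The forecaster concluded that C9-C8 would change before C6-C8. The forecaster thought that the stable departing fragment would ease the barrier, and it argued that the methoxy group would ease it further.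

Now I walk the path from the reactant end to the product end. I have three questions for it. Where does the top lie, how high is it, and how do the two bonds on C8 pace each other?

Unless something else is named, an energy here is an electronic energy at B3LYP-D3(BJ)/def2-SVP in the gas phase, and a barrier is counted from the minimum at the reactant end of the path. By bond order is meant the Wiberg bond order in the IAO basis, by charge the IAO charge.

Where is the top? The transition state comes at 47% of the stretch of the path in which the bonds change. Next, the character of that saddle point: the blind forecast that the transition state would be early does not hold: judged by how far the bond changes have come, the transition state is central.

How high is it? The climb comes out as a 33.4 kcal/mol barrier in electronic energy above the minimum at the reactant end of the path at B3LYP-D3(BJ)/def2-SVP in the gas phase. Beside that number stands a 36.8 kcal/mol barrier in electronic energy above the minimum at the reactant end of the path at ωB97M-V/def2-TZVP//B3LYP-D3(BJ)/def2-SVP in the gas phase. On the height itself, the blind forecast of 17.0 kcal/mol for the barrier in electronic energy above the minimum at the reactant end of the path at B3LYP-D3(BJ)/def2-SVP in the gas phase was 16.4 kcal/mol too low.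

I want to see the atoms in the region of the top. My eyes go to the two bonds on C8. 50% into the stretch of the path in which the bonds change, the electronic energy at B3LYP-D3(BJ)/def2-SVP in the gas phase stands at 33.1 kcal/mol above the minimum at the reactant end of the path; C6-C8 is 2.07 Å long (bond order 0.38), C9-C8 is 2.17 Å long (0.34).

What about the sequence of the two bonds? C6-C8 reaches half of its change at 45% of the stretch of the path in which the bonds change, and C9-C8 reaches half of its change at 41% of that stretch. The blind forecast that C9-C8 would change before C6-C8 along the path stays open: the calculation does not settle it.

What shape has the whole path? The forecast that the path would run in one stage holds: the path has a single stage.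

I take one more look at the two bonds on C8, near the close of the stretch. 99% into the stretch of the path in which the bonds change, the electronic energy at B3LYP-D3(BJ)/def2-SVP in the gas phase stands at 15.3 kcal/mol above the minimum at the reactant end of the path; C6-C8 is 2.64 Å long (bond order 0.05), C9-C8 is 2.69 Å long (0.05). At 99% of that stretch the path is not yet at its end: the energy there lies 11.2 kcal/mol above the minimum at the product end of the path. The step has a reaction energy of 4.1 kcal/mol in electronic energy between the minima at the two ends of the path at B3LYP-D3(BJ)/def2-SVP in the gas phase. In electronic energy at this level, the step is less favourable than the strongly favoured one that was expected.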